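`COc1cccc([S@@:3](=O)[O:4][CH2:6][CH:2]=[CH2:9])c1>>COc1cccc([S:3](=O)([CH2:9][CH:2]=[CH2:6])=[O:4])c1`

`C[S@:3](=O)[O:4][CH2:6][CH:2]=[CH2:9]>>C[S:3](=O)([CH2:9][CH:2]=[CH2:6])=[O:4]`

As drawn, from left to right, either reaction is a [2,3] rearrangement of an allyl sulfinate to an allyl sulfone.

The 3-methoxyphenyl member carries a 3-methoxyphenyl group on sulfur S3 where the methyl member carries a methyl group, and that is the one change between the two structures. Each starting molecule is an allyl sulfinate. S3 holds the changed group, a double-bonded oxygen with no label, and the single-bonded oxygen O4, which leads to the allyl chain. C6 is the methylene carbon on O4, C2 is the next carbon, and C9 is the terminal methylene end, joined to C2 by the double bond. In both reactions the C9-S3 bond forms and the C6-O4 bond breaks. In the same step, C2-C6 rises to a double bond, C9-C2 drops to a single bond, and O4-S3 rises to a double bond. The changed group sits directly on S3, an atom that gains a bond, and its own bond to S3 is drawn alike on both sides. The methoxy group of the 3-methoxyphenyl member stands on the ring meta to the carbon bonded to S3, and no bond of the ring changes. The products are allyl sulfones: S3 bears two double-bonded oxygens, the changed group and the allyl chain through C9, with the double bond now between C2 and C6.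

One set of geometries, from B3LYP-D3(BJ)/def2-SVP, serves both levels; for either member a barrier is the height above the reactant at its lowest located minimum; every barrier below is an electronic energy in the gas phase; a gap is called only where it is larger than 1.0 kcal/mol. At B3LYP-D3(BJ)/def2-SVP the calculation gives 33.6 kcal/mol for the 3-methoxyphenyl member and 35.6 kcal/mol for the methyl member: the two lie 2.0 kcal/mol apart, and the 3-methoxyphenyl member has the lower barrier. The 3-methoxyphenyl member's barrier stands at 34.9 kcal/mol and the methyl member's at 36.1 kcal/mol at ωB97M-V/def2-TZVP, a gap of 1.2 kcal/mol with the 3-methoxyphenyl member as the lower. The 3-methoxyphenyl member's barrier moves by +1.3 kcal/mol from B3LYP-D3(BJ)/def2-SVP to ωB97M-V/def2-TZVP, the methyl member's by +0.5 kcal/mol: the gap (the methyl member's barrier less the 3-methoxyphenyl member's) goes from +2.0 kcal/mol to +1.2 kcal/mol and so moves by 0.8 kcal/mol. Across 69 counted pairs of 54 reactions in this class, the median size of a barrier's move is 1.2 kcal/mol, that of a gap's move 0.5 kcal/mol; 0.9 kcal/mol or less is the move of eight gaps in ten; of the 43 pairs with a called gap at B3LYP-D3(BJ)/def2-SVP the order is the same at ωB97M-V/def2-TZVP for 36, the other way round for none and too close to call for 7; this pair is one of those counted. With a further pair of the class in view, what the gap is at B3LYP-D3(BJ)/def2-SVP serves as the estimate at ωB97M-V/def2-TZVP, and eight of ten stay within 0.9 kcal/mol of that; a barrier by itself moves by 1.2 kcal/mol in the median, at least twice as far as a gap (0.5 kcal/mol); none of these numbers says how accurate either level is. Here the gap moves by 0.8 kcal/mol, which is within the allowance of 0.9 kcal/mol; and the order stands: the lower barrier is the 3-methoxyphenyl member's at B3LYP-D3(BJ)/def2-SVP and at ωB97M-V/def2-TZVP.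

How often such an estimate holds was counted on some computed cases of the class; for further cases it may hold less often.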